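The reactant `[CH2:2]=[CH:5][CH2:1][O:6][C:3](=[CH2:9])Oc1ccccc1` carries its substituents on one carbon. C3 bears a phenoxy group, a double bond to the methylene end C9, and the oxygen O6. O6 in turn bears the allyl chain C1, C5, C2, which closes in the methylene end C2. Apart from hydrogen, no substituent stands on C9, C1, C5 or C2. The whole change is `c1ccc(O[C:3]([O:6][CH2:1][CH:5]=[CH2:2])=[CH2:9])cc1>>c1ccc(O[C:3](=[O:6])[CH2:9][CH2:2][CH:5]=[CH2:1])cc1`. C9-C2 forms and O6-C1 breaks. C3-O6 rises to a double bond and C9-C3 drops to a single bond. C1-C5 rises to a double bond and C5-C2 drops to a single bond. The product `C=CCCC(=O)Oc1ccccc1` is a phenyl ester whose chain ends in a carbon-carbon double bond.

Both paths start from this reactant, end in this product, and make and break the same bonds. The reacting atoms C9, C3, O6, C1, C5 and C2 form a ring of six atoms at the transition state. The two paths go by the shape of that ring: boat on the one, chair on the other.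

From the structures alone, one would expect the chair to be the normal arrangement for an open chain of this kind. The forecaster reasoned that the chair would keep the ring atoms out of eclipsing positions and would leave no contact across the ring between C3 and C5. The forecaster pictured the boat bringing C3 and C5 toward each other across the ring, with eclipsed bonds along its sides that would raise the energy of that transition state. The forecaster judged that the phenoxy group on C3 would project outward from the ring in either shape. The forecaster argued that the allyl chain would bear no substituent that could be forced into a bad position. The forecaster reasoned that the forming ester carbonyl would ease the reaction equally in both shapes. The forecaster expected that the chair path would have the lower barrier, by a gap of the size typical of simple rearrangements of this family.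

Energies are given in electronic energy at ωB97M-V/def2-TZVP//B3LYP-D3(BJ)/def2-SVP in the gas phase, unless something else is named, and a barrier is counted from the reactant at its lowest located minimum. On the ordering of the two paths, the blind forecast that the chair path would have the lower barrier holds: the barrier in electronic energy above the reactant at its lowest located minimum at ωB97M-V/def2-TZVP//B3LYP-D3(BJ)/def2-SVP in the gas phase on the boat path, 27.8 kcal/mol, is higher than that on the chair path, 24.6 kcal/mol. The blind forecast of 5.0 kcal/mol for the gap by which the chair path would lie below the other, both barriers taken in electronic energy above the reactant at its lowest located minimum at ωB97M-V/def2-TZVP//B3LYP-D3(BJ)/def2-SVP in the gas phase, came out 1.8 kcal/mol too large, which counts as a hit. Expressed as one number, the barrier in electronic energy above the reactant at its lowest located minimum at ωB97M-V/def2-TZVP//B3LYP-D3(BJ)/def2-SVP in the gas phase of the chair path lies 3.2 kcal/mol below that of the boat path. In the calculation, the chair path is favoured over the boat path, of the paths computed. Both paths end in the same product, and the reaction energy in electronic energy between the separate, relaxed molecules of the two sides at ωB97M-V/def2-TZVP//B3LYP-D3(BJ)/def2-SVP in the gas phase on the boat path, -33.5 kcal/mol, and that on the chair path, -33.5 kcal/mol, are about the same.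

Next come the two saddle points themselves. For these structures, by bond order is meant the Wiberg bond order in the IAO basis, at B3LYP-D3(BJ)/def2-SVP. Along the boat path, the saddle point shows lengths of 2.55 Å for C9-C2 and 1.91 Å for O6-C1 at the boat transition state. On average the two forming and breaking bonds stand at 38% of their change in bond order, and O6-C1 is further along than C9-C2 at the boat transition state. The chair saddle point shows lengths of 2.46 Å for C9-C2 and 1.87 Å for O6-C1 at the chair transition state. On average the two forming and breaking bonds stand at 38% of their change in bond order, and at the chair transition state, O6-C1 is further along than C9-C2. As to position along the path, the transition state is early in both paths. Set side by side, the mean share of their change in bond order that the two forming and breaking bonds have made at the boat transition state, 38%, and that at the chair transition state, 38%, are about the same. On synchronicity, the synchronicity at the chair transition state, 0.71, is larger than that at the boat transition state, 0.62. For the breaking bond, O6-C1 at the boat transition state, 1.91 Å, is longer than that bond at the chair transition state, 1.87 Å. At the level of the geometries, the barrier in electronic energy above the reactant at its lowest located minimum at B3LYP-D3(BJ)/def2-SVP in the gas phase on the boat path, 22.0 kcal/mol, is higher than that on the chair path, 19.6 kcal/mol.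

Does the C9-C2 distance at the transition state go along with the barrier here?

In this pair the lower barrier in electronic energy above the reactant at its lowest located minimum at ωB97M-V/def2-TZVP//B3LYP-D3(BJ)/def2-SVP in the gas phase goes with the shorter C9-C2 distance at the transition state.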